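Which bonds have to be made and broken, atom by atom, in `COc1ccccc1[C-:8]([CH:6]=[CH2:1])[N+:7]#[C:3]C>>COc1ccccc1[C:8]1=[CH:6][CH2:1][C:3](C)=[N:7]1`? The step drawn here, read from left to right, is a 1,5-electrocyclisation of a C-vinyl nitrile ylide.

You can answer from the drawing alone. One bond forms, C3-C1, and no pair of bonded atoms comes apart. Where do you find those two atoms in the reactant? They are the two ends of an open chain: C1, C6, C8, N7, C3. C1 is the methylene end of the vinyl group, bearing two hydrogens and joined by a double bond to C6, which bears one hydrogen. C6 is joined by a single bond to C8. C8 carries the formal negative charge, and it bears an aryl ring with a methoxy group on the ring carbon next to the point of attachment. N7 carries the formal positive charge; it has a single bond to C8 and a triple bond to C3. C3 bears a methyl group and has no other neighbour.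

What has to happen to the other bonds? C6-C1 drops to a single bond. C8-C6 rises to a double bond. C3-N7 goes from triple to double in the drawing. The formal charges on C8 and N7 are gone in the product, which is a five-membered ring holding C1, C3, N7, C8 and C6. C1 is now its methylene carbon, C3 bears the methyl group as a ring atom, and C8 bears the aryl ring.

Counted from the reactant at its lowest located minimum: electronic energies, gas phase, geometries from B3LYP-D3(BJ)/def2-SVP throughout. The barrier of this step: 11.3 kcal/mol at B3LYP/def2-SVP; 11.1 kcal/mol at B3LYP-D3(BJ)/def2-SVP; the move, -0.2 kcal/mol. Eight of ten of the 39 steps of its class computed alike show a move between -1.5 kcal/mol and -0.2 kcal/mol, with a median of -0.8 kcal/mol: this step lies at the upper edge of that span. For a next step of this class computed alike: add the class's median to the barrier at B3LYP/def2-SVP and allow for 0.7 kcal/mol: in eight of ten or more of these steps the sum lay that near the barrier at B3LYP-D3(BJ)/def2-SVP. On this step itself 11.3 kcal/mol with the median added gives 10.5 kcal/mol, 0.6 kcal/mol from the 11.1 kcal/mol at B3LYP-D3(BJ)/def2-SVP: within that allowance; without the median added the miss is 0.2 kcal/mol; this step is itself among the 39 steps counted.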